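`C[C:1](=[O:10])[C:6](CC#N)=[C:5]=[O:4].C[C:8](C(F)(F)F)=[O:9]`

I start with what both reactions share. The ketone `C[C:8](=[O:9])C(F)(F)F` is the same partner, with its methyl and trifluoromethyl groups on C8. The other molecule is a ketene with an acetyl group on C6 in both cases. O10 of that acetyl group bonds to C8, and O9 of the ketone bonds to C5, the central carbon of the ketene. Two bonds form, O10-C8 and C5-O9, and a ring closes. C6-C5, C1-O10 and C8-O9 drop to single bonds. C1-C6 rises to a double bond.

One thing differs: the group on C6. I have `C[C:1](=[O:10])[C:6](=[C:5]=[O:4])CC#N` with cyanomethyl and `C[C:1](=[O:10])[C:6](=[C:5]=[O:4])C1CCC1` with cyclobutyl. C6 gains no new partner. It stands next to C5, which does. What does this change do to the barrier? How long are the two new bonds at the transition state, and how far have they come?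

I need the energies now. What follows is electronic energy at ωB97M-V/def2-TZVP on geometries from B3LYP-D3(BJ)/def2-SVP in the gas phase wherever nothing else is named, with each barrier counted from the separated molecules. In the calculation, from the cyanomethyl member to the cyclobutyl member the barrier in electronic energy above the separated molecules at ωB97M-V/def2-TZVP//B3LYP-D3(BJ)/def2-SVP in the gas phase goes up by 2.7 kcal/mol, from 5.3 kcal/mol to 8.0 kcal/mol.

Now the transition states. I take C5-O9 next, the new bond at the carbon beside the group. C5-O9 at the transition state of the cyanomethyl member, 2.11 Å, is longer than that bond at the transition state of the cyclobutyl member, 2.06 Å. Then O10-C8, on the acetyl side. In the optimised structures, O10-C8 at the transition state of the cyclobutyl member, 2.03 Å, is shorter than that bond at the transition state of the cyanomethyl member, 2.17 Å. Within the cyanomethyl member, C5-O9 at the transition state of the cyanomethyl member, 2.11 Å, is shorter than O10-C8, 2.17 Å.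

How far have the two bonds come? By bond order is meant the Wiberg bond order in the IAO basis, at B3LYP-D3(BJ)/def2-SVP. The mean share of their change in bond order that the two forming bonds have made at the transition state of the cyanomethyl member, 17%, is smaller than that at the transition state of the cyclobutyl member, 24%. Which bond is further along in each member? At the transition state of the cyanomethyl member, C5-O9 and O10-C8 are about equally far along, and at the transition state of the cyclobutyl member, O10-C8 and C5-O9 are about equally far along. How evenly do the bonds change? The synchronicity at the transition state of the cyanomethyl member, 0.93, and that at the transition state of the cyclobutyl member, 0.92, are about the same. Where on the path does each saddle point stand? The transition state is early in both members.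

Where does the step end? The reaction energy in electronic energy between the separate, relaxed molecules of the two sides at ωB97M-V/def2-TZVP//B3LYP-D3(BJ)/def2-SVP in the gas phase for the cyclobutyl member, -31.1 kcal/mol, is higher than that for the cyanomethyl member, -33.3 kcal/mol.

The calculation has a second pair of barriers for me to read. The barrier in electronic energy above the separated molecules at B3LYP-D3(BJ)/def2-SVP in the gas phase for the cyanomethyl member, 0.7 kcal/mol, is lower than that for the cyclobutyl member, 3.1 kcal/mol.

And the O10-C8 distance at the transition state, how does it go with the barrier?

In this pair the lower barrier in electronic energy above the separated molecules at ωB97M-V/def2-TZVP//B3LYP-D3(BJ)/def2-SVP in the gas phase goes with the longer O10-C8 distance at the transition state.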